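Exam question: follow the reaction `C1CCC([C:10]([CH:4]=[C:9]=[O:8])=[O:2])C1.C[C:5]#[CH:3]>>C[c:5]1[o:2][c:10](C2CCCC2)[cH:4][c:9](=[O:8])[cH:3]1` along its path, from the reactant end to the product end, and state where the transition state lies, how high the barrier is and in what order the bonds change.

In `[O:8]=[C:9]=[CH:4][C:10](=[O:2])C1CCCC1`, C9 is the ketene carbon: it carries O8 by a double bond and is joined to C4 by a second double bond. C4 bears one hydrogen and links the ketene to C10, a ketone carbon, which holds O2 and a cyclopentyl ring. The ketone oxygen O2 and the ketene carbon C9 thus stand at the two ends of a chain of four atoms: O2, C10, C4, C9. In `[CH:3]#[C:5]C`, the triple bond C5-C3 joins C5, which bears the methyl group, to C3, which bears the terminal hydrogen. Two bonds form: O2-C5 joins the ketone oxygen to the methyl-bearing carbon, and C9-C3 joins the ketene carbon to the terminal carbon. The product `C[c:5]1[cH:3][c:9](=[O:8])[cH:4][c:10](C2CCCC2)[o:2]1` has a six-membered ring with one oxygen in it, the methyl group and the cyclopentyl ring on the two carbons beside that oxygen, and a carbonyl group on the carbon across the ring from it. In the drawing, O2-C10 drops to a single bond, C4-C9 drops to a single bond, C5-C3 drops to a double bond and C10-C4 rises to a double bond. The step drawn here, read from left to right, is a [4+2] cycloaddition of an alpha-oxoketene with an alkyne to a 4H-pyran-4-one.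

For the numbers that come next, the level is B3LYP-D3(BJ)/def2-SVP in the gas phase and the energies are given in electronic energy, unless something else is named; a barrier is counted from the complex of the two partners. In the same way, by bond order is meant the Wiberg bond order in the IAO basis, by charge the IAO charge. In the calculation, the path runs in one stage.

Where does the transition state lie? The transition state lies at 31% of the stretch of the path in which the bonds change. The bonds to watch are O2-C5 and C9-C3: at 31% of the stretch of the path in which the bonds change the electronic energy at B3LYP-D3(BJ)/def2-SVP in the gas phase is 18.7 kcal/mol above the complex of the two partners, with O2-C5 at 2.32 Å (bond order 0.13), C9-C3 at 2.01 Å (0.38).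

How high is the barrier? The calculation gives a barrier of 18.7 kcal/mol in electronic energy above the complex of the two partners at B3LYP-D3(BJ)/def2-SVP in the gas phase. Beside it stands a barrier of 24.8 kcal/mol in electronic energy above the complex of the two partners at ωB97M-V/def2-TZVP//B3LYP-D3(BJ)/def2-SVP in the gas phase.

Which of the two new bonds has come further at the transition state? At the transition state, C9-C3 is further along than O2-C5.

Do the two new bonds change together or one after the other? Along the path C9-C3 changes before O2-C5.

Next in view are O2-C5 and C9-C3 again: at 73% of the stretch of the path in which the bonds change the electronic energy at B3LYP-D3(BJ)/def2-SVP in the gas phase is 9.4 kcal/mol below the complex of the two partners, with O2-C5 at 1.85 Å (bond order 0.68), C9-C3 at 1.56 Å (0.93).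

At 73% of that stretch the path is not yet at its end: the energy there lies 48.2 kcal/mol above the minimum at the product end of the path.

The step as a whole comes out with a -57.6 kcal/mol reaction energy in electronic energy between the minima at the two ends of the path at B3LYP-D3(BJ)/def2-SVP in the gas phase.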